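Which bonds are made and broken in `CC[S:9]([CH2:6][CH3:3])=[N:7]C(=O)c1cc(F)cc(F)c1>>[CH2:3]=[CH2:6].CC[S:9][NH:7]C(=O)c1cc(F)cc(F)c1`, and what barrier does the calculation give for this step among the steps of its class?

The bond H3-N7 has to be made, and the bonds H3-C3 and C6-S9 have to be broken. The step drawn here, read from left to right, is a syn elimination of a sulfilimine over five centres, the nitrogen taking the beta hydrogen, giving an alkene and a sulfenamide.

The reactant `CC[S:9]([CH2:6][CH3:3])=[N:7]C(=O)c1cc(F)cc(F)c1` is the sulfilimine: S9 carries two ethyl groups and is drawn with a double bond to N7. One of these ethyl groups holds the labelled carbons. C6 is its methylene carbon, joined directly to S9, and C3 is its methyl carbon, joined to C6 and bearing three hydrogens, one of which is H3. The other ethyl group has no labelled atom. N7 carries no hydrogen in the reactant: its two partners are S9 and the carbonyl carbon of a benzoyl group, whose benzene ring bears fluorine at both positions meta to the carbonyl.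

On the product side, C3-C6 rises to a double bond, which gives the alkene `[CH2:3]=[CH2:6]`, with C3 and C6 each a methylene end. In the sulfenamide `CC[S:9][NH:7]C(=O)c1cc(F)cc(F)c1`, N7 now bears the former H3, and the sulfur-nitrogen bond is drawn single. S9 now has just two partners, an ethyl group and N7.

Counted from the reactant at its lowest located minimum: electronic energies, gas phase, geometries from B3LYP-D3(BJ)/def2-SVP throughout. Between B3LYP-D3(BJ)/def2-SVP and ωB97M-V/def2-TZVP this step's barrier moves by +11.3 kcal/mol: from 26.1 kcal/mol to 37.4 kcal/mol. Among the 95 steps of its class computed alike the median move is +11.3 kcal/mol; between +9.9 kcal/mol and +12.2 kcal/mol lie eight of ten: this step lies inside that span. What carries over to a next step computed alike is the barrier at B3LYP-D3(BJ)/def2-SVP plus the class's median, with an allowance of 1.4 kcal/mol, as an estimate of the barrier at ωB97M-V/def2-TZVP: for eight of ten or more of the counted steps the allowance was enough. Taken as it is, this step's barrier at B3LYP-D3(BJ)/def2-SVP misses the one at ωB97M-V/def2-TZVP by 11.3 kcal/mol; after the median is added the sum, 37.4 kcal/mol, stands 0.0 kcal/mol away, within the allowance. This step is one of the 95 steps counted.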